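`C/[CH:4]=[CH:5]/[CH2:6][O:3]/[CH:1]=[CH:8]/F`

The question is what replacing the fluoro group on C8 by a cyclopropyl group does to the barrier of this rearrangement and to its transition state.

In both members O3 links the vinyl carbon C1 to the allylic carbon C6. C1 is double-bonded to C8, and C8 bears the varied group. At the other end of the chain, C5 is double-bonded to C4, and C4 bears a methyl group. The fluoro member runs as `C/[CH:4]=[CH:5]/[CH2:6][O:3]/[CH:1]=[CH:8]/F>>C[C@H:4]([CH:5]=[CH2:6])[C@H:8](F)[CH:1]=[O:3]`, the cyclopropyl member as `C/[CH:4]=[CH:5]/[CH2:6][O:3]/[CH:1]=[CH:8]/C1CC1>>C[C@@H:4]([CH:5]=[CH2:6])[C@@H:8](C1CC1)[CH:1]=[O:3]`. C8-C4 forms and O3-C6 breaks. C1-O3 rises to a double bond and C6-C5 rises to a double bond, while C8-C1 and C5-C4 each drop to a single bond. The varied group therefore stands directly on an atom that gains a bond. At the transition state of each member the reacting atoms form a ring of six atoms in a chair.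

The forecaster pictured the carbon-oxygen bond as further along in breaking than the carbon-carbon bond in forming, with partial radical and partial charge character on C8. It reasoned that the bent ring bonds of a cyclopropyl group should ease such a center while costing little in the reactant. The forecaster reasoned that the lone pairs of fluorine should already stabilise the reactant. It expected fluorine to leave the barrier near that of an unsubstituted parent or slightly raised. The forecaster concluded that the cyclopropyl member would have the lower barrier. It guessed the size of the gap as well.

Unless something else is named, an energy here is an electronic energy at ωB97M-V/def2-TZVP on geometries from B3LYP-D3(BJ)/def2-SVP in the gas phase, and a barrier is counted from the reactant at its lowest located minimum. On the direction of the effect: the blind forecast that the cyclopropyl member would have the lower barrier does not hold: the barrier in electronic energy above the reactant at its lowest located minimum at ωB97M-V/def2-TZVP//B3LYP-D3(BJ)/def2-SVP in the gas phase for the fluoro member, 28.4 kcal/mol, is lower than that for the cyclopropyl member, 30.9 kcal/mol. The blind forecast of 2.0 kcal/mol for the gap by which the cyclopropyl member would lie below the other, both barriers taken in electronic energy above the reactant at its lowest located minimum at ωB97M-V/def2-TZVP//B3LYP-D3(BJ)/def2-SVP in the gas phase, came out 4.5 kcal/mol too large. From one member to the other, the barrier in electronic energy above the reactant at its lowest located minimum at ωB97M-V/def2-TZVP//B3LYP-D3(BJ)/def2-SVP in the gas phase of the fluoro member lies 2.5 kcal/mol below that of the cyclopropyl member.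

Now the transition states themselves, where bond orders are Wiberg bond orders in the IAO basis and charges are IAO charges, at B3LYP-D3(BJ)/def2-SVP. Of the forming and the breaking bond, at the transition state of the fluoro member, O3-C6 is further along than C8-C4. Likewise, at the transition state of the cyclopropyl member, C8-C4 is less advanced than O3-C6. The two members are about the same in the share of its change in bond order that C8-C4 has made, the share of its change in bond order that O3-C6 has made, the charge on O3, the charge on C6 and the charge on C4, all at the transition state. On C8, the atom that bears the varied group, the charge on C8 at the transition state of the cyclopropyl member, -0.17 e, is more negative than that at the transition state of the fluoro member, 0.11 e. Along the path, the transition state is central in both members.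

Where the step ends, the reaction energy in electronic energy between the separate, relaxed molecules of the two sides at ωB97M-V/def2-TZVP//B3LYP-D3(BJ)/def2-SVP in the gas phase for the cyclopropyl member, -16.7 kcal/mol, is higher than that for the fluoro member, -20.7 kcal/mol. The two members also have a second pair of barriers: the barrier in electronic energy above the reactant at its lowest located minimum at B3LYP-D3(BJ)/def2-SVP in the gas phase for the cyclopropyl member, 25.0 kcal/mol, is higher than that for the fluoro member, 22.8 kcal/mol.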